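`C[c:8]1[n:3][n:11][cH:9][n:2][n:4]1.Cl[C:7]#[CH:6]>>C[C@:8]12[N:3]=[N:11][C@H:9]([N:2]=[N:4]1)[CH:6]=[C:7]2Cl`

`C[c:8]1[n:3][n:11][cH:9][n:2][n:4]1.[CH:7]#[CH:6]>>C[C@@:8]12[N:3]=[N:11][C@@H:9]([N:2]=[N:4]1)[CH:6]=[CH:7]2`

As drawn, from left to right, either reaction is a Diels-Alder reaction of an azine with an alkyne.

Same in both: the azine, a six-membered ring of C8, N3, N11, C9, N2 and N4, so four nitrogens and two carbons. The nitrogens sit in two adjacent pairs, N3 with N11 and N4 with N2. C8 carries a methyl group, C9 a hydrogen, and the two stand opposite each other in the ring. The reacting atoms are the same too: alkyne carbons C7 and C6 add across C8 and C9. As drawn, no bond breaks. C8-C7 and C9-C6 form. In the old ring, C8-N4, N2-C9, C8-N3 and N11-C9 each drops to a single bond, while N4-N2 and N3-N11 each rises to a double bond. C7-C6, the alkyne triple bond, drops to a double bond.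

The one change is the group on C7: chlorine in the chloro member, with chloroethyne as the alkyne, and hydrogen in the hydrogen member, with ethyne. That group sits directly on a reacting atom, C7, one end of the new C8-C7 bond. C6 carries hydrogen in both.

Each product is a bicycle with bridgeheads C8 and C9, linked by three two-atom bridges: N3 and N11, N4 and N2, C6 and C7, each a double bond. All four nitrogens remain. The chloro member's product has chlorine on C7, next to the methyl-bearing bridgehead C8.

At 1.0 kcal/mol or less a gap counts as too close to call; no structure is optimised anew in the solvent model: the geometries are the gas-phase ones; the numbers compared are electronic energies at B3LYP-D3(BJ)/def2-SVP; for either member a barrier is the height above the separated molecules.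

The chloro member comes to a barrier of 15.7 kcal/mol in the gas phase, the hydrogen member to one of 14.2 kcal/mol; the gap is 1.5 kcal/mol, and the lower barrier is the hydrogen member's.

The barriers in a conductor-like polarizable continuum model of toluene are 15.9 kcal/mol for the chloro member and 14.2 kcal/mol for the hydrogen member, a gap of 1.7 kcal/mol with the hydrogen member as the lower.

From the gas phase to the conductor-like model of toluene the chloro member's barrier moves by +0.2 kcal/mol and the hydrogen member's by 0.0 kcal/mol; the gap between the two, counted as the hydrogen member's barrier less the chloro member's, changes from -1.5 kcal/mol to -1.7 kcal/mol, by 0.2 kcal/mol.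

Among 100 counted pairs that 84 reactions of the class form, a single barrier moves by a median of 0.2 kcal/mol, the gap of a pair by a median of 0.2 kcal/mol, signs left aside; eight of ten gaps stay within 0.5 kcal/mol; 46 of the pairs have a gap that is called in the gas phase: in the conductor-like model of toluene the order is kept in 38 of these, turned round in none and too close to call in 8; the class's count takes in this pair too.

Turning to a further pair of the class, the gap in the gas phase stands for the gap in the conductor-like model of toluene, give or take 0.5 kcal/mol in eight cases of ten; a barrier by itself moves by 0.2 kcal/mol in the median, no further than a gap (0.2 kcal/mol); these numbers leave aside how near the continuum model comes to the truth.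

This pair's own move of the gap, 0.2 kcal/mol, lies within the 0.5 kcal/mol that covers eight cases of ten; the hydrogen member has the lower barrier in the gas phase and in the conductor-like model of toluene alike: the order holds.

How often such an estimate holds was counted on some computed cases of the class; for further cases it may hold less often.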